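In `C[Si](C)(C)C[CH2:1][C:2][O:3]C>>C[Si](C)(C)C/[CH:1]=[CH:2]\[O:3]C`, C2 is bonded to two atoms: C1 and the methoxy oxygen O3. C1 carries H1, a second hydrogen and a methylene group, and this methylene group bears the trimethylsilyl group, so silicon stands on the carbon next to C1. The step drawn here, read from left to right, is a 1,2-shift of hydrogen in a singlet carbene. Reading the two sides against each other, H1-C2 forms, H1-C1 breaks and C1-C2 rises to a double bond. O3 stays attached to C2 on both sides, and the second hydrogen stays on C1. The open questions concern the saddle point. Where does H1 stand between C1 and C2? How far has each bond changed there? Does electron density shift between the two carbons as H1 travels?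

The optimised transition state has 1.32 Å for H1-C2 and 1.34 Å for H1-C1 at the transition state. The ends of the path carry H1-C1 at 1.11 Å at the reactant end of the path and H1-C2 at 1.10 Å at the product end of the path. For the progress of these bonds, a definition is needed: by bond order is meant the Wiberg bond order in the IAO basis, by charge the IAO charge, at B3LYP-D3(BJ)/def2-SVP. H1-C2 stands at 48% of its change in bond order at the transition state, and H1-C1 stands at 52% of its change in bond order. This is a central transition state. The step has a synchronicity of 0.96 at the transition state, and along the path the bonds change in one stage. Between the heavy atoms, the saddle point has C1-C2 with a bond order of 1.43 at the transition state and O3-C2 with a bond order of 1.13.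

Now the electron density. The path starts with a charge of -0.25 e on C1 at the reactant end of the path and passes through a charge of -0.13 e on C1 at the transition state. The neighbouring carbon has a charge of -0.06 e on C2 at the reactant end of the path and a charge of -0.15 e on C2 at the transition state.

How high is the climb, and where does the step end? In what comes now, what follows is electronic energy with zero-point energy at PBE0-D3(BJ)/def2-TZVP on geometries from B3LYP-D3(BJ)/def2-SVP in the gas phase wherever nothing else is named, with each barrier counted from the reactant at its lowest located minimum. The calculation gives a 15.2 kcal/mol barrier in electronic energy with zero-point energy above the reactant at its lowest located minimum at PBE0-D3(BJ)/def2-TZVP//B3LYP-D3(BJ)/def2-SVP in the gas phase. The step closes with a reaction energy of -44.0 kcal/mol in electronic energy with zero-point energy between the separate, relaxed molecules of the two sides at PBE0-D3(BJ)/def2-TZVP//B3LYP-D3(BJ)/def2-SVP in the gas phase.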